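All right, let us take our time with this one. We put `Cl[C:7]1=[CH:2][CH:1]=[CH:9]C1.C1COC([CH:8]=[O:4])O1>>Cl[C@@:7]12C[C@@H:9]([CH:1]=[CH:2]1)[C@H:8](C1OCCO1)[O:4]2` on the board and look at the bonds that have to be made and broken: C9-C8 forms and C7-O4 forms. Neither pair of atoms is bonded in the starting materials, and the two new bonds tie two separate molecules into one.

Let us read the partners slowly. The diene `Cl[C:7]1=[CH:2][CH:1]=[CH:9]C1` is a ring of five atoms with one chlorine on it. The chlorine stands on C7, C7 is double-bonded to C2, and C1 is double-bonded to C9. The fifth ring atom is a methylene carbon that links C9 back to C7. In the carbonyl partner, C8 is double-bonded to O4. The atoms pair off across the two molecules: C9 meets C8, and C7 meets O4, which leaves C7 holding both the chlorine and O4 in the product.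

Reading round the drawing, C9-C1 drops to a single bond, C2-C7 drops to a single bond, C8-O4 drops to a single bond, and C1-C2 rises to a double bond. Every atom stays attached to its old neighbours. The reacting atoms form a ring of six atoms at the transition state in each of the four members: C7, C2, C1, C9, C8 and O4.

What differs from member to member? The diene stays the same, and the change lies in the group on C8, one of those six atoms. Four carbonyl partners go on the board: `[O:4]=[CH:8]C1OCCO1` with 1,3-dioxolan-2-yl, `CCC[CH:8]=[O:4]` with propyl, `[O:4]=[CH:8]c1ncco1` with oxazol-2-yl and `[O:4]=[CH:8]C(F)F` with difluoromethyl. We sort them by the atom joined to C8. In all four it is a carbon, and we look at what that carbon carries. In the 1,3-dioxolan-2-yl member it carries two oxygens, in the oxazol-2-yl member an oxygen and a nitrogen, in the difluoromethyl member two fluorines, and in the propyl member carbon and hydrogen. That makes three members with two heteroatoms on that carbon and one with none. A second sorting goes by rings. The 1,3-dioxolan-2-yl and oxazol-2-yl groups are rings of five atoms, and the propyl and difluoromethyl groups carry no ring.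

The drawings alone leave the energies open, and we put the questions on the board. Do the three members with two heteroatoms on that carbon stand side by side, or do the two rings pair up? How far has each new bond come at the saddle point? Where does the charge sit?

The level is ωB97M-V/def2-TZVP//B3LYP-D3(BJ)/def2-SVP in the gas phase, the energies are given in electronic energy and a barrier is counted from the separated molecules, unless something else is named. Each member's transition state is the exo one; the endo paths are not compared here. How high, then, is the climb from the two separate molecules for each group on C8? In rising order of the barrier in electronic energy above the separated molecules at ωB97M-V/def2-TZVP//B3LYP-D3(BJ)/def2-SVP in the gas phase: the difluoromethyl member, 14.1 kcal/mol, and the 1,3-dioxolan-2-yl member, 14.2 kcal/mol, about the same; the oxazol-2-yl member, 17.9 kcal/mol; the propyl member, 22.3 kcal/mol. Across these members the calculation finds a range of 8.2 kcal/mol between the lowest and the highest value of the barrier in electronic energy above the separated molecules at ωB97M-V/def2-TZVP//B3LYP-D3(BJ)/def2-SVP in the gas phase in the series.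

What waits on the other side of the climb, once the product has relaxed? In rising order of the reaction energy in electronic energy between the separate, relaxed molecules of the two sides at ωB97M-V/def2-TZVP//B3LYP-D3(BJ)/def2-SVP in the gas phase: the difluoromethyl member, -18.9 kcal/mol, and the 1,3-dioxolan-2-yl member, -18.5 kcal/mol, about the same; the oxazol-2-yl member, -13.8 kcal/mol; the propyl member, -12.2 kcal/mol. Does the barrier go along with the reaction energy among these members? Among the four members, in every pair that differs in both, the lower barrier in electronic energy above the separated molecules at ωB97M-V/def2-TZVP//B3LYP-D3(BJ)/def2-SVP in the gas phase goes with the lower reaction energy between the separate, relaxed molecules of the two sides.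

We turn to the saddle point itself. Charges are IAO charges and bond orders are Wiberg bond orders in the IAO basis, at B3LYP-D3(BJ)/def2-SVP. Where on the path does it stand? The transition state is central in all four members. Two new bonds belong to one ring here, and we ask which of them has come further in each member. At the transition state of the 1,3-dioxolan-2-yl member, C9-C8 is further along than C7-O4, and at the transition state of the propyl member, C9-C8 is further along than C7-O4. The remaining two groups get the same question. C9-C8 is further along than C7-O4 at the transition state of the oxazol-2-yl member, and at the transition state of the difluoromethyl member, C9-C8 is further along than C7-O4.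

Charge comes next, and here the members are the contrast, starting with the two atoms of the carbonyl group. What does C8 carry at the saddle point? In rising order of the charge on C8 at the transition state: the 1,3-dioxolan-2-yl member, 0.12 e, and the difluoromethyl member, 0.12 e, and the oxazol-2-yl member, 0.12 e, about the same; the propyl member, 0.16 e. And O4, on the same footing? In rising order of the charge on O4 at the transition state: the 1,3-dioxolan-2-yl member, -0.51 e, and the difluoromethyl member, -0.50 e, and the propyl member, -0.50 e, about the same; the oxazol-2-yl member, -0.46 e. Over on the two diene ends, the calculation has a charge of -0.14 e on C9 at the transition state of the propyl member and a charge of 0.10 e on C7. For the oxazol-2-yl group on C8, the same two atoms show a charge of -0.13 e on C9 at the transition state of the oxazol-2-yl member and a charge of 0.12 e on C7.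

Now we go back to the two new bonds and read their lengths, member by member. How long is the carbon-carbon contact at the saddle point? In rising order of the length of C9-C8 at the transition state: the 1,3-dioxolan-2-yl member, 1.91 Å, and the difluoromethyl member, 1.91 Å, and the propyl member, 1.93 Å, about the same; the oxazol-2-yl member, 1.97 Å. And the contact on the oxygen side? In rising order of the length of C7-O4 at the transition state: the oxazol-2-yl member, 2.03 Å; the propyl member, 2.12 Å; the 1,3-dioxolan-2-yl member, 2.21 Å, and the difluoromethyl member, 2.22 Å, about the same. Does the barrier go with the C7-O4 distance at the transition state? Among the four members, in four of the five pairs that differ in both, the lower barrier in electronic energy above the separated molecules at ωB97M-V/def2-TZVP//B3LYP-D3(BJ)/def2-SVP in the gas phase goes with the longer C7-O4 distance at the transition state, in the other one with the shorter.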